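`Cc1nc2cc(-c3ccccc3)[n:5][n:8]2[c:10](-[c:9]2[cH:1]ccc[c:2]2[O:6]C)[c:4]1[C@@H](OC(C)(C)C)[C:7](=O)O`

The groups that sit next to the moving bond belong to this fused bicyclic acid, which carries a benzene ring on C10:

`Cc1nc2cc(-c3ccccc3)[n:5][n:8]2[c:10](-[c:9]2[cH:1]ccc[c:2]2[O:6]C)[c:4]1[C@@H](OC(C)(C)C)[C:7](=O)O`

Of the four atoms beside the axis, C4 bears a branched alkyl carbon, N8 belongs to a fused ring, C2 bears a methoxy group and C1 bears a hydrogen. The moving part is the bond C9-C10, which joins the benzene ring to the fused core.

The motion is a rotation around the bond linking two aromatic rings, through the flat form.

The branched carbon on C4 carries a tertiary butoxy group and a carboxylic acid, and N8 stands bonded to N5 within the fused core.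

A neural network potential named OrbMol v2 provided both energies and geometries.

The forecaster worked from the drawing and the motion alone, and reasoned that the two rings sat at rest close to perpendicular, because any approach to flatness pushed the branched carbon on C4 into the edge of the aryl ring. It let the angle fall somewhat short of a full right angle, since a ring with only one ortho substituent could lean and the side chain could settle against the aryl face. It judged this passage the easier of the two, with the small H1 going past the crowded C4 side while O6 went past N8. H1 still had to squeeze by the branched carbon, which could help by turning its own hydrogen into the plane and placing its two large arms above and below. On the other edge O6 met repulsion from the lone pair of N5, though the methoxy methyl could turn away and the fused ring gave some room. Splayed angles at C9 and C10 and a slight buckling of the rings were to absorb the rest, and the lost conjugation gain counted for little beside this strain. The forecaster therefore settled on a real but moderate barrier.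

The calculation follows the benzene ring from the starting form to the final form, and the account opens with the angle between the rings. In the starting form the angle between the two ring planes is about 70°, at the top of the barrier 8°, in the final form about 75°. On the twist at the start the forecaster said 75°, which is about 5° too wide. At the top of the barrier C2 faces N8 and C1 faces C4. O6 is the methoxy oxygen on C2. On the edge where C2 faces N8, the closest contact at the top of the barrier is O6···N5 at 2.49 Å. C7 is the acid carbon of the side chain on C4. At the top of the barrier, where C1 meets C4, H1···C7 is down to 2.18 Å. Further readings complete the geometry around the moving bond. The torsion C2-C9-C10-C4 measures 175° at the top of the barrier. At the top of the barrier C9-C10 is 1.49 Å; it is 1.48 Å in the starting form and 1.48 Å in the final form. In the starting form the angle C9-C10-N8 is 117°, at the top of the barrier 124°, in the final form 117°.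

The measure is gas-phase electronic energy, from the starting minimum.

The profile holds a 34.0 kcal/mol barrier.

The barrier is that of a single starting conformer.

The guess for the barrier, 18.0 kcal/mol, came out 16.0 kcal/mol too low. Counted from the start, the final form is 2.9 kcal/mol higher.

The potential approximates ωB97M-V/def2-TZVPD.

The same profile also holds a return barrier of 31.1 kcal/mol.

Only this passage was computed, not the one that brings C2 past C4.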